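`C1C[CH2:6][O:8]CO1`

Before any energy is trusted, what has to happen to the atoms? C6-H6a breaks, C6-H6b breaks, and H6a-H6b forms; both hydrogens leave the same carbon. The starting ring `C1C[CH2:6][O:8]CO1` is six-membered, with C6 bonded to O8. What remains is `C1C[C-:6]=[O+:8]CO1`, drawn with a negative formal charge on C6 and a positive one on O8, beside `[H][H]`. In the drawn structures O8-C6 rises to a double bond.

What does the saddle point look like? Of the four named atoms, three form a ring there: C6, H6a and H6b. The changing bond O8-C6 lies outside that ring. The saddle point and the minima on both sides of it were optimised at B3LYP-D3(BJ)/def2-SVP, and every other level named below is a single point on those structures.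

A sceptic then has three questions. How much of the barrier belongs to the dispersion term? What does each of the other levels do to the barrier? And how high is the barrier at each of them?

An energy means nothing until its convention is fixed: what follows is electronic energy at B3LYP-D3(BJ)/def2-SVP in the gas phase wherever nothing else is named, with each barrier counted from the minimum at the reactant end of the path.

The dispersion term comes up for inspection now. Here, at B3LYP-D3(BJ)/def2-SVP, in electronic energy, the D3(BJ) dispersion term moves the barrier, counted from the minimum at the reactant end of the path, by 0.6 kcal/mol, which counts as about the same.

Next is the level that changes both the density functional and the basis set. According to the single points, in electronic energy in the gas phase, the change from B3LYP-D3(BJ)/def2-SVP to M06-2X/def2-TZVP//B3LYP-D3(BJ)/def2-SVP raises the barrier, counted from the minimum at the reactant end of the path, by 6.3 kcal/mol.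

One more level remains to be asked about. For it, in electronic energy in the gas phase, the change from B3LYP-D3(BJ)/def2-SVP to ωB97M-V/def2-TZVP//B3LYP-D3(BJ)/def2-SVP raises the barrier, counted from the minimum at the reactant end of the path, by 3.9 kcal/mol.

With the shifts stated, what are the barriers themselves? In full, keeping the structures of the saddle point and of the minima on both sides as B3LYP-D3(BJ)/def2-SVP gave them, the barrier in electronic energy above the minimum at the reactant end of the path in the gas phase is 89.2 kcal/mol at B3LYP-D3(BJ)/def2-SVP, 89.8 kcal/mol at B3LYP/def2-SVP, 95.4 kcal/mol at M06-2X/def2-TZVP and 93.0 kcal/mol at ωB97M-V/def2-TZVP.

How does the far end of the path stand against the near end? At the geometry's own level the calculation finds a reaction energy in electronic energy between the minima at the two ends of the path at B3LYP-D3(BJ)/def2-SVP in the gas phase that comes to 82.0 kcal/mol. Leaving the dispersion term out yields a reaction energy in electronic energy between the minima at the two ends of the path at B3LYP/def2-SVP//B3LYP-D3(BJ)/def2-SVP in the gas phase that comes to 81.6 kcal/mol. The next single points return a reaction energy in electronic energy between the minima at the two ends of the path at M06-2X/def2-TZVP//B3LYP-D3(BJ)/def2-SVP in the gas phase that comes to 82.0 kcal/mol. The remaining level has a reaction energy in electronic energy between the minima at the two ends of the path at ωB97M-V/def2-TZVP//B3LYP-D3(BJ)/def2-SVP in the gas phase that comes to 80.3 kcal/mol.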